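I look at what is drawn: `N#Cc1cccc(/[N:7]=[CH:4]/[C:3](C(F)(F)F)=[N+:5]=[N-:8])c1>>N#Cc1cccc(-[n:7]2[cH:4][c:3](C(F)(F)F)[n:5][n:8]2)c1`. N7 carries the aryl ring with its cyano group. C4 carries one hydrogen and links N7 to C3. C3 carries the trifluoromethyl group and the diazo unit, with N5 attached to it and N8 at the end. So the two ends of the chain are N7 and N8. The product has a five-membered ring. One bond forms, N7-N8, and it closes that ring. Drawn with localised bonds, N7-C4 and C3-N5 drop to single bonds and C4-C3 gains double-bond character.

The step drawn here, read from left to right, is a ring closure of an alpha-diazoimine to a 1,2,3-triazole.

How hard should this be? The forecaster reasoned that the electrons would simply reorganise along the five-atom chain. The forecaster thought the drawn geometry would need no prior isomerization. It expected the chain to need only a slight bend of the diazo unit. The trifluoromethyl group was expected to stabilise the diazo reactant and raise the barrier a little.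

And the energy of the product? The forecaster reasoned that a high-energy diazo group would be consumed. It argued that a new sigma bond would cost only pi bonding. The triazole ring should add stabilization of its own. The forecaster assumed that gas-phase electronic energies would exaggerate the result a little.

Now I need an energy. The level is ωB97M-V/def2-TZVP//B3LYP-D3(BJ)/def2-SVP in the gas phase, the energies are given in electronic energy and a barrier is counted from the minimum at the reactant end of the path, unless something else is named.

I start with the electronic energy, where the calculation gives a 9.0 kcal/mol barrier at ωB97M-V/def2-TZVP//B3LYP-D3(BJ)/def2-SVP in the gas phase, in electronic energy, above the minimum at the reactant end of the path. The blind forecast of 11.0 kcal/mol for the barrier in electronic energy above the minimum at the reactant end of the path at ωB97M-V/def2-TZVP//B3LYP-D3(BJ)/def2-SVP in the gas phase proved 2.0 kcal/mol too high, which counts as a hit.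

I commit to that saddle point and change the kind of energy. Next comes an 8.8 kcal/mol barrier at ωB97M-V/def2-TZVP//B3LYP-D3(BJ)/def2-SVP in the gas phase, in electronic energy with zero-point energy, above the minimum at the reactant end of the path. Moving on, I reach an 8.2 kcal/mol barrier at ωB97M-V/def2-TZVP//B3LYP-D3(BJ)/def2-SVP in the gas phase, in enthalpy, above the minimum at the reactant end of the path.

Free energy is the next kind, so I fix its meaning: the free energy of activation is the difference in free energy between the saddle point and the reactant minimum. The harmonic treatment gives a 9.3 kcal/mol barrier at ωB97M-V/def2-TZVP//B3LYP-D3(BJ)/def2-SVP in the gas phase, in free energy (harmonic, 1 atm), above the minimum at the reactant end of the path. With the low modes treated differently, I have a 9.3 kcal/mol barrier at ωB97M-V/def2-TZVP//B3LYP-D3(BJ)/def2-SVP in the gas phase, in free energy (low modes after Grimme, 1 atm), above the minimum at the reactant end of the path.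

One choice remains, the standard state. For the harmonic treatment I write down a 9.3 kcal/mol barrier at ωB97M-V/def2-TZVP//B3LYP-D3(BJ)/def2-SVP in the gas phase, in free energy (harmonic, 1 M), above the minimum at the reactant end of the path. For the Grimme treatment I write down a 9.3 kcal/mol barrier at ωB97M-V/def2-TZVP//B3LYP-D3(BJ)/def2-SVP in the gas phase, in free energy (low modes after Grimme, 1 M), above the minimum at the reactant end of the path.

Now I go to the end of the step. The calculation has a reaction energy of -22.4 kcal/mol at ωB97M-V/def2-TZVP//B3LYP-D3(BJ)/def2-SVP in the gas phase, in electronic energy, between the minima at the two ends of the path. It also has a reaction energy of -18.2 kcal/mol at B3LYP-D3(BJ)/def2-SVP in the gas phase, in electronic energy, between the minima at the two ends of the path. The blind forecast of -40.0 kcal/mol for the reaction energy in electronic energy between the minima at the two ends of the path at ωB97M-V/def2-TZVP//B3LYP-D3(BJ)/def2-SVP in the gas phase proved 17.6 kcal/mol too low.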